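`C[C:6](=[O:3])[C@H:2](c1ccncc1)[SiH3:1]>>C/[C:6]([O:3][SiH3:1])=[CH:2]/c1ccncc1`

`COC(OC)[C@@H:2]([SiH3:1])[C:6](C)=[O:3]>>COC(OC)/[CH:2]=[C:6](/C)[O:3][SiH3:1]`

One class holds both reactions shown: taken from left to right as drawn, either one is a 1,3-shift of a silyl group from carbon to oxygen.

The single change between the two structures is the group on C2: the 4-pyridyl member carries a 4-pyridyl ring there, and the dimethoxymethyl member carries a carbon bearing two methoxy groups. On the left-hand side of each reaction stands a ketone, in which C6 is doubly bonded to O3 and carries a methyl group, while the neighbouring C2 carries the silyl group through Si1, a hydrogen and the varied group. On the right-hand side stands a silyl enol ether, an isomer of the left-hand side. In both reactions the Si1-C2 bond is gone and the Si1-O3 bond is new, so the silyl group is attached to oxygen on the right-hand side. The C2-C6 bond rises to a double bond, and the C6-O3 bond drops to a single bond. The varied group sits directly on C2, an atom whose bonds change, on both sides of each reaction: on the left-hand side C2 is a saturated carbon next to the carbonyl carbon, and on the right-hand side it is one end of the new carbon-carbon double bond.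

The four reaction energies are electronic energies, computed at B3LYP-D3(BJ)/def2-SVP; a difference of 1.0 kcal/mol or less is too close to call; above that, the lower reaction energy is the more negative or less positive one; reactants and products keep their gas-phase structures, and the solvent model is applied to these in a single-point calculation; for both members the reaction energy is taken between the reactant and the product, each at its lowest located minimum, right-hand side less left-hand side.

In the gas phase the 4-pyridyl member shows a reaction energy of -9.1 kcal/mol, the dimethoxymethyl member one of -5.8 kcal/mol; the 4-pyridyl member's reaction energy is the lower of the two, by 3.3 kcal/mol.

Taken in a conductor-like polarizable continuum model of acetonitrile, the reaction energy is -7.2 kcal/mol in the 4-pyridyl member's case and -3.5 kcal/mol in the dimethoxymethyl member's; the 4-pyridyl member's reaction energy is the lower of the two, by 3.7 kcal/mol.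

Run the dimethoxymethyl member's reaction forwards and the 4-pyridyl member's backwards, on paper: the energy of that exchange is the dimethoxymethyl member's reaction energy less the 4-pyridyl member's.

The step from the gas phase to the conductor-like model of acetonitrile changes the reaction energy of the 4-pyridyl member by +1.9 kcal/mol and that of the dimethoxymethyl member by +2.3 kcal/mol; the difference was +3.3 kcal/mol and becomes +3.7 kcal/mol: a change of 0.4 kcal/mol.

For this class the count runs over 196 pairs, which draw on 185 reactions: the median sizes are 1.9 kcal/mol for the shift of a reaction energy and 0.4 kcal/mol for the change of a difference; in eight pairs out of ten the change stays at 0.7 kcal/mol or less; of 145 pairs with a lower member in the gas phase, that member is still the lower in the conductor-like model of acetonitrile in 135, the other one in none, and the call is too close in 10; the pairs counted for the class include this pair.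

In the case of one more pair from this class, take the difference in the conductor-like model of acetonitrile to be its value in the gas phase: within 0.7 kcal/mol of that value eight times out of ten; the ranking is kept in 135 of 145 ranked pairs; one reaction energy alone shifts by 1.9 kcal/mol in the median, at least double the 0.4 kcal/mol of a difference; the counts compare one setting with the other and give no verdict on the continuum model.

This pair's own difference changes by 0.4 kcal/mol between the two settings, within the rule's 0.7 kcal/mol; and the 4-pyridyl member keeps the lower reaction energy from the gas phase to the conductor-like model of acetonitrile.

How often such an estimate holds was counted on some computed cases of the class; for further cases it may hold less often.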